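Look at the bonds that have to be made and broken in `[cH:7]1[cH:4][n:2][n:10][cH:5][n:9]1.CC(C)(C)[CH:3]=[CH2:11]>>CC(C)(C)[C@H:3]1[C@@H:5]2[N:10]=[N:2][C@@H:4]([CH:7]=[N:9]2)[CH2:11]1`. C4-C11 forms and C5-C3 forms: those are the two new bonds, and every other change is a change of bond order. Now read the two partners. The ring has six atoms, in the order C4, N2, N10, C5, N9, C7, and each of its three carbons carries a hydrogen. The other partner has one double bond, C11-C3; C3 bears the tert-butyl group and C11 is the methylene end.

Which ring atoms does that double bond reach? C4 and C5. Look at where they stand: two ring atoms lie between them on either side, N2 and N10 on one, C7 and N9 on the other. And which end goes where? You can read it off the product: the methylene end C11 is bonded to C4, which stands between N2 and C7, and C3, with its tert-butyl group, is bonded to C5, which stands between N10 and N9.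

What happens to the bonds in the ring? C4 and C5 each end with four single bonds, so C4-N2, C7-C4, N10-C5 and C5-N9 each drop to a single bond. That leaves N2-N10 and C7-N9, and each of these rises to a double bond. Outside the ring, C11-C3 drops to a single bond.

What do you get? A bicyclic product with C4 and C5 as its bridgeheads, joined by three bridges of two atoms each: N2 and N10, C7 and N9, C11 and C3. Any two bridges make a ring of six atoms. All of this happens in the same step, over one saddle point. So how high is the barrier?

Each number in a solvent rests on single points at the gas-phase geometries, in electronic energy at B3LYP-D3(BJ)/def2-SVP, and is set against the gas phase; the barrier is counted from the complex of the two partners; up to 0.5 kcal/mol counts as about the same. For this step the calculation finds a barrier of 23.1 kcal/mol in the gas phase. The conductor-like model lowers the barrier by 0.6 kcal/mol in acetonitrile and lowers it by 0.3 kcal/mol in toluene: the second counts as about the same as in the gas phase. SMD raises the barrier by 0.1 kcal/mol in acetonitrile and raises it by 0.9 kcal/mol in toluene: the first counts as about the same as in the gas phase. Between the conductor-like model and SMD the barrier differs most for toluene: by 1.2 kcal/mol, SMD's being the higher. Charges are IAO charges. As drawn, the labelled atoms are the ring atoms C4, N2, N10, C5, N9 and C7 and the alkene carbons C3 and C11, and at them C4-C11 and C5-C3 form, N2-N10 and C7-N9 rise to double bonds, and C4-N2, C7-C4, N10-C5, C5-N9 and C11-C3 drop to single bonds. At the transition state the labelled atoms bear about as much charge, signs aside, as at the reactant end of the path. Of every 100 steps computed alike whose labelled atoms bear about as much charge, signs aside, at the transition state, acetonitrile in the conductor-like model lowers the barrier in 51, leaves it about the same in 33 and raises it in 16: this step is one of the 51 with the lower barrier; in SMD acetonitrile leaves this step's barrier about the same.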